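Start with what all four paths have in common, because you will need it for everything that comes after. You have one diene, `[CH2:6]=[CH:2][C:9](=[CH2:3])CC`, and one unsaturated aldehyde, `[CH2:1]=[CH:8]C=O`. Read the diene as a chain of four carbons, C3, C9, C2 and C6, with a methylene end at C3 and another at C6, and with the ethyl group on C9. In the aldehyde, the formyl group stands on C8 and the methylene end is C1.

What has to happen to these atoms? In every path, two new carbon-carbon bonds form and a six-membered ring closes. C8-C1 drops to a single bond, C9-C3 and C6-C2 drop to single bonds, and C2-C9 rises to a double bond. At the transition state of each path the reacting atoms form a ring of six atoms, with the diene s-cis.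

So where is the fork? It lies in which end meets which. Join C6 to C8 and C3 to C1, and you have the para reaction, `CC[C:9]([CH:2]=[CH2:6])=[CH2:3].O=C[CH:8]=[CH2:1]>>CC[C:9]1=[CH:2][CH2:6][C@@H:8](C=O)[CH2:1][CH2:3]1`. Join C6 to C1 and C3 to C8, and you have the meta reaction, `CC[C:9]([CH:2]=[CH2:6])=[CH2:3].O=C[CH:8]=[CH2:1]>>CC[C:9]1=[CH:2][CH2:6][CH2:1][C@@H:8](C=O)[CH2:3]1`. Each way of joining comes as an exo and an endo path, and that gives you four paths to follow.

One convention before we go on: bond orders are Wiberg bond orders in the IAO basis, at B3LYP-D3(BJ)/def2-SVP. Now you can put your questions. How far has each new bond come at each transition state? Which of the two is further on? How high is each barrier, and do the four paths part at all?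

Begin with the exo para path, where the optimised structure has lengths of 2.59 Å for C6-C8 and 2.05 Å for C3-C1 at the transition state of the exo para path. In the calculation, C6-C8 has made 22% of its change in bond order, and C3-C1 has made 46% of its change in bond order.

Now swap the ends of the aldehyde and take the endo meta path. Its saddle point has lengths of 2.05 Å for C6-C1 and 2.56 Å for C3-C8 at the transition state of the endo meta path. Here C6-C1 has made 47% of its change in bond order, and C3-C8 has made 22% of its change in bond order.

Keep those same pairs of atoms and go to the exo meta path, with lengths of 2.07 Å for C6-C1 and 2.54 Å for C3-C8 at the transition state of the exo meta path. You read there that C6-C1 has made 45% of its change in bond order, and C3-C8 has made 24% of its change in bond order.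

That leaves the endo para path, which shows lengths of 2.58 Å for C6-C8 and 2.10 Å for C3-C1 at the transition state of the endo para path. For this one, C6-C8 has made 20% of its change in bond order, and C3-C1 has made 43% of its change in bond order.

How high are these four transition states? One zero serves them all: barriers are counted from the separated molecules; unless something else is named they are given in electronic energy, in the gas phase, at ωB97M-V/def2-TZVP//B3LYP-D3(BJ)/def2-SVP. In rising order of the barrier in electronic energy above the separated molecules at ωB97M-V/def2-TZVP//B3LYP-D3(BJ)/def2-SVP in the gas phase: the endo para path, 15.7 kcal/mol, and the endo meta path, 16.0 kcal/mol, about the same; the exo para path, 17.4 kcal/mol, and the exo meta path, 17.8 kcal/mol, about the same.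

Now set the two endo paths side by side: the barrier in electronic energy above the separated molecules at ωB97M-V/def2-TZVP//B3LYP-D3(BJ)/def2-SVP in the gas phase of the endo meta path and that of the endo para path lie 0.3 kcal/mol apart, which counts as about the same. Can you name a winner between them? The calculation answers plainly: the endo para path and the endo meta path lie too close to name a winner.

Next come the exo paths, each set beside the endo para path. For the para pair, the barrier in electronic energy above the separated molecules at ωB97M-V/def2-TZVP//B3LYP-D3(BJ)/def2-SVP in the gas phase of the exo para path lies 1.7 kcal/mol above that of the endo para path. Across the meta and para names, the barrier in electronic energy above the separated molecules at ωB97M-V/def2-TZVP//B3LYP-D3(BJ)/def2-SVP in the gas phase of the exo meta path lies 2.1 kcal/mol above that of the endo para path.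

What about the two new bonds, path by path? On the para side, C3-C1 is further along than C6-C8 at the transition state of the exo para path, and at the transition state of the endo para path, C3-C1 is further along than C6-C8. On the meta side, C6-C1 is further along than C3-C8 at the transition state of the endo meta path, and C6-C1 is further along than C3-C8 at the transition state of the exo meta path.

Where along the reaction do these saddle points stand? The transition state is early in all four paths.

And the products, once the ring has closed? In rising order of the reaction energy in electronic energy between the separate, relaxed molecules of the two sides at ωB97M-V/def2-TZVP//B3LYP-D3(BJ)/def2-SVP in the gas phase: the endo meta path, -46.0 kcal/mol, and the exo meta path, -46.0 kcal/mol, and the endo para path, -45.8 kcal/mol, and the exo para path, -45.8 kcal/mol, about the same.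

Finally, here are four further barriers for you to read beside the ones you have: you meet a 9.8 kcal/mol barrier in electronic energy above the separated molecules at B3LYP-D3(BJ)/def2-SVP in the gas phase on the exo para path, and an 8.4 kcal/mol barrier in electronic energy above the separated molecules at B3LYP-D3(BJ)/def2-SVP in the gas phase on the endo meta path. Beside them stand a 10.3 kcal/mol barrier in electronic energy above the separated molecules at B3LYP-D3(BJ)/def2-SVP in the gas phase on the exo meta path, and a 7.3 kcal/mol barrier in electronic energy above the separated molecules at B3LYP-D3(BJ)/def2-SVP in the gas phase on the endo para path.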